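`CC(C)(C)[N+:9](=[CH2:6])[O-:3].CS[C:1]#[CH:2]>>CS[C:1]1=[CH:2][O:3][N:9](C(C)(C)C)[CH2:6]1`

`CC(C)(C)[N+:9](=[CH2:6])[O-:3].C[C:1]#[CH:2]>>CC(C)(C)[N:9]1[CH2:6][C:1](C)=[CH:2][O:3]1`

Each of the two reactions drawn here, read from left to right, is a 1,3-dipolar cycloaddition of a nitrone to an alkyne.

The methylthio member and the methyl member start from one and the same nitrone: N9 carries a tert-butyl group and a formal positive charge, O3 is bonded to N9 and carries a formal negative charge, and C6 is a methylene end joined to N9 by a double bond. The partner in each member is a terminal alkyne, in which C2 bears a hydrogen and C1 bears a substituent. Two bonds form in each member, C6-C1 and O3-C2. No bond is drawn as breaking outright: C6-N9 drops to a single bond, and C1-C2, a triple bond in the alkyne, stands as a double bond in the product. The one group that differs sits directly on C1, an atom that gains a new bond: the methylthio member has a methylthio group there, attached through its sulfur, and the methyl member has a methyl group. Each product is an uncharged ring of five atoms, running C1, C2, O3, N9, C6, with the tert-butyl group on N9, a hydrogen on C2, and the varied group on C1.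

The energies in both media rest on the geometries optimised in the gas phase; all barriers here are electronic energies from one level, B3LYP-D3(BJ)/def2-SVP; a gap is called only where it is larger than 1.0 kcal/mol; the two barriers have one kind of zero: the separated molecules.

For the methylthio member the barrier in the gas phase is 5.4 kcal/mol, for the methyl member it is 11.3 kcal/mol: the methylthio member has the lower one, by 5.9 kcal/mol.

The methylthio member's barrier stands at 9.0 kcal/mol and the methyl member's at 14.6 kcal/mol in a conductor-like polarizable continuum model of acetonitrile, a gap of 5.6 kcal/mol with the methylthio member as the lower.

The methylthio member's barrier moves by +3.6 kcal/mol from the gas phase to the conductor-like model of acetonitrile, the methyl member's by +3.3 kcal/mol; the gap, the methyl member's barrier less the methylthio member's, goes from +5.9 kcal/mol to +5.6 kcal/mol: a move of 0.3 kcal/mol.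

Among 266 counted pairs that 274 reactions of the class form, 4.0 kcal/mol is the median size of a barrier's move and 0.4 kcal/mol that of a gap's; eight of ten gaps move by 0.8 kcal/mol or less; 183 of the pairs have a gap that is called in the gas phase: in the conductor-like model of acetonitrile the order is kept in 162 of these, turned round in 1 and too close to call in 20; the count holds this pair too.

When a further pair of the class is taken up, take the gap in the gas phase as the estimate of the gap in the conductor-like model of acetonitrile, usually to within 0.8 kcal/mol; a barrier by itself moves by 4.0 kcal/mol in the median, at least twice as far as a gap (0.4 kcal/mol); these numbers are on the change of medium alone, not on how true the continuum model is.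

This pair's own move of the gap, 0.3 kcal/mol, lies within the 0.8 kcal/mol of eight in ten; and the order stands: the lower barrier is the methylthio member's in the gas phase and in the conductor-like model of acetonitrile.

How often such an estimate holds was counted on some computed cases of the class; for further cases it may hold less often.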